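`C[C:9](Cl)=[C:8]=O.CC(C)[CH:3]=[O:2]>>CC(C)[C@H:3]1[C@@:9](C)(Cl)[C:8](=O)[O:2]1`

`C[C:9](F)=[C:8]=O.CC(C)[CH:3]=[O:2]>>CC(C)[C@@H:3]1[C@:9](C)(F)[C:8](=O)[O:2]1`

The two reactions drawn here belong to one class: read from left to right, each is a [2+2] cycloaddition of a ketene with a carbonyl compound to a beta-lactone.

Both the chloro member and the fluoro member start from the same aldehyde, in which C3 carries an isopropyl group and a hydrogen atom and is double-bonded to O2. In both, the partner is a ketene: C9 is double-bonded to C8, and C8 is double-bonded to an unlabelled oxygen atom. C9 also carries a methyl group. Two bonds form in each reaction, C9-C3 and C8-O2. C9-C8 drops to a single bond, and C3-O2 drops to a single bond; no bond breaks as drawn. The unlabelled oxygen stays on C8 as a carbonyl oxygen, and the isopropyl group stays on C3. The one group that is changed is the halogen on C9: a chlorine atom in the chloro member, a fluorine atom in the fluoro member. It sits directly on a reacting atom, one that gains a bond to C3 and keeps its methyl group. Each product is a beta-lactone with a four-membered ring of three carbon atoms and one oxygen atom. The ring runs through C3, C9, C8 and O2 and back to C3, with C9 bearing the methyl group and the halogen, and C3 and C9 are stereocentres as drawn.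

Two barriers that lie 1.0 kcal/mol or less apart count as too close to call; one set of geometries, from B3LYP-D3(BJ)/def2-SVP, serves both levels; electronic energy and the gas phase hold for every barrier here; the two barriers have one kind of zero: the separated molecules. At M06-2X/def2-TZVP the calculation gives 21.2 kcal/mol for the chloro member and 18.0 kcal/mol for the fluoro member; the fluoro member's is the lower by 3.2 kcal/mol. At ωB97M-V/def2-TZVP the barrier is 20.0 kcal/mol for the chloro member and 18.1 kcal/mol for the fluoro member, a gap of 1.9 kcal/mol with the fluoro member as the lower. Set against M06-2X/def2-TZVP, ωB97M-V/def2-TZVP moves the chloro member's barrier by -1.2 kcal/mol and the fluoro member's by +0.1 kcal/mol; with its sign, as the fluoro member's barrier less the chloro member's, the gap reads -3.2 kcal/mol and then -1.9 kcal/mol: a move of 1.3 kcal/mol. Taking the counted pairs of the class together, 461 pairs of 357 reactions, a single barrier moves by a median of 1.0 kcal/mol, the gap of a pair by a median of 0.2 kcal/mol, signs left aside; eight of ten gaps keep within 0.6 kcal/mol; among the 335 pairs with a called gap at M06-2X/def2-TZVP the order is the same at ωB97M-V/def2-TZVP for 322, the other way round for none and too close to call for 13; this pair is one of those counted. For a further pair of this class, the gap at M06-2X/def2-TZVP stands for the gap at ωB97M-V/def2-TZVP, give or take 0.6 kcal/mol in eight cases of ten; a single barrier is another matter: its median move, 1.0 kcal/mol, is at least twice the gap's, 0.2 kcal/mol; the 0.6 kcal/mol comes from the spread of the gaps' moves and holds nothing of the error of either level. This pair's gap moves by 1.3 kcal/mol, beyond the 0.6 kcal/mol that eight of ten keep; the fluoro member has the lower barrier at M06-2X/def2-TZVP and at ωB97M-V/def2-TZVP alike: the order holds.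

How often such an estimate holds was counted on some computed cases of the class; for further cases it may hold less often.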